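When two new bonds close one ring, do they stand level at the transition state? The step in question is `CC[N+:3](=[CH2:7])[O-:8].C/[CH:6]=[N:5]/C>>CC[N:3]1[CH2:7][C@@H:6](C)[N:5](C)[O:8]1`. The step drawn here, read from left to right, is a 1,3-dipolar cycloaddition of a nitrone to an imine. This way round is computed here as a rival to the other one; whether partners of these two kinds take it in an experiment is not said here. Partner A is `[CH2:7]=[N+:3]([O-:8])CC`, which bears N3, C7 and O8, and partner B is `C/[CH:6]=[N:5]/C`, which bears N5 and C6.

In partner A, C7 is a methylene end bonded to N3, and N3 also carries the ethyl group and O8; the drawing puts the formal positive charge on N3 and the formal negative charge on O8. In partner B, C6 bears a methyl group and N5 bears another. Two bonds form, C7-C6 and O8-N5, and no bond breaks. C7-N3 and C6-N5 each drop to a single bond. The product holds a five-membered ring of N3, C7, C6, N5 and O8.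

How long are the new bonds at the transition state? The exo structure has lengths of 1.89 Å for C7-C6 and 2.20 Å for O8-N5 at the transition state. For comparison, the path ends with C7-C6 measuring 1.55 Å at the product end of the path and O8-N5 measuring 1.47 Å. Charges are IAO charges and bond orders are Wiberg bond orders in the IAO basis, at B3LYP-D3(BJ)/def2-SVP. Which of the two has come further? The calculation finds C7-C6 with a bond order of 0.56 at the transition state and O8-N5 with a bond order of 0.33. C7-C6 has made 58% of its change in bond order, and O8-N5 has made 36% of its change in bond order. C7-C6 is further along than O8-N5 at the transition state. The computed structure carries a synchronicity of 0.77 at the transition state.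

What of the bonds already present in the partners? The same structure has C7-N3 with a bond order of 1.25 at the transition state, C6-N5 with a bond order of 1.42 and N3-O8 with a bond order of 1.30. Where does this point lie between the two ends? On average the two forming bonds stand at 47% of their change in bond order, and the transition state is central. Along the path the bonds change in one stage.

Which partner gives electrons to the other? On the orbitals, the gap from the HOMO of partner A to the LUMO of partner B at B3LYP-D3(BJ)/def2-SVP, 6.2 eV, and the gap from the HOMO of partner B to the LUMO of partner A at B3LYP-D3(BJ)/def2-SVP, 6.0 eV, are about the same.

The energies come next. What follows is free energy (harmonic, 1 atm) at ωB97M-V/def2-TZVP on geometries from B3LYP-D3(BJ)/def2-SVP in the gas phase wherever nothing else is named, with each barrier counted from the complex of the two partners. What does it cost to bend each partner into its shape at the transition state? The electronic distortion energy of partner A at B3LYP-D3(BJ)/def2-SVP in the gas phase, 20.3 kcal/mol, is larger than that of partner B, 18.2 kcal/mol. Beside these costs stands an electronic interaction energy of -16.4 kcal/mol between the two distorted partners at the transition state at B3LYP-D3(BJ)/def2-SVP in the gas phase.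

How high is the barrier? The calculation gives a barrier of 36.7 kcal/mol in free energy (harmonic, 1 atm) above the complex of the two partners at ωB97M-V/def2-TZVP//B3LYP-D3(BJ)/def2-SVP in the gas phase. And where does the step end? The path closes with a reaction energy in free energy (harmonic, 1 atm) between the minima at the two ends of the path at ωB97M-V/def2-TZVP//B3LYP-D3(BJ)/def2-SVP in the gas phase that comes to 13.1 kcal/mol.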